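The structures as drawn, `c12c(oc(=O)cc2)cc(OCCCN(Cc2cccc(c2)F)C[C:9]#[CH:8])cc1.[N-:2]=[N+:4]=[N:5]Cc1ccc(F)cc1>>c1(F)cc(ccc1)CN(CCCOc1ccc2c(c1)oc(cc2)=O)C[c:9]1[n:2][n:4][n:5]([cH:8]1)Cc1ccc(cc1)F`, place very different groups on the reacting atoms. In the substrate, C8 is the terminal alkyne carbon and carries one hydrogen. C9 carries a methylene group bonded to a tertiary amine nitrogen. That nitrogen also bears a fluorobenzyl group and a propyl chain, and the chain ends in an ether oxygen on a fused bicyclic ring system. In the fluorobenzyl azide, N5 carries a benzylic methylene group attached to a fluorophenyl ring, N4 is the central nitrogen and N2 is the terminal one. Every ring of the two reactants stands apart from C8, C9, N5, N4 and N2, joined to them through at least one methylene group. Two bonds form, C8-N5 and C9-N2.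

As drawn, the step is a cycloaddition of an azide to a terminal alkyne that gives the 1,4-triazole.

The forecaster was given the drawings, the changing bonds, the method and what was asked, and no number. The forecaster reasoned that the remote groups would act only weakly through their methylene spacers. The forecaster judged that the electronics should resemble those of a simple alkyl azide adding to a propargyl amine. It reasoned that the barrier would come mainly from bending the azide and the alkyne and from losing their linear conjugation. It expected dispersion contact between the two partners in the gas phase to lower the value slightly. For the geometry, the forecaster expected an early transition state because the step should be strongly exothermic. It expected the two forming bonds to be close in length. The forecaster reasoned that having only hydrogen on it should let C8 approach N5 more closely. It expected C9-N2 to be somewhat longer, given the methylene substituent on C9. A neural network potential named OrbMol v2 provided both energies and geometries. The potential approximates ωB97M-V with def2-TZVPD. Energies and geometries both include a correction from a small network taught on similar steps at the potential's target DFT level.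

What, then, does the transition state look like? C8-N5 in the transition state, 2.14 Å, and C9-N2, 2.12 Å, are about the same. The blind guess of 2.14 Å for C8-N5 at the saddle turned out right to the printed digit. The guess of 2.23 Å for C9-N2 ended up 0.11 Å too long.

How far have the bonds changed in this structure? GFN2-xTB yielded both the charges and the Wiberg bond orders. The two new contacts appear as C8-N5 with a bond order of 0.26 at the saddle point and C9-N2 with a bond order of 0.28. The alkyne unit has C8-C9 with a bond order of 2.56. Within the azide chain, the calculation gives N5-N4 with a bond order of 1.47 and N4-N2 with a bond order of 2.05. The new ring of the product shows C8-N5 at 1.35 Å at the path's product end and a C9-N2 distance of 1.36 Å at the path's end.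

The remaining question is how high the barrier stands and where the step ends. The measure is gas-phase electronic energy, from the separated molecules. This step has a 13.9 kcal/mol barrier. The blind forecast of 19.0 kcal/mol for the barrier lay 5.1 kcal/mol too high. The calculation assigns the step a -80.4 kcal/mol reaction energy, between the separated, relaxed molecules of the two sides. The path began from a single starting conformer.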